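How far apart do two kinds of calculation put the barrier of a step like this one, and what allowance does a next step of its class need?

Let us take it from the drawing: `[H]/N=[C:1](/N)[C:9](C)(C)[C-:2]=[NH2+:6]>>[H]/N=[C:1](/N)[C:2]([NH2:6])=[C:9](C)C`. The class of this step gathers steps that start from one molecule, drawn from a public data set and recomputed alike, in each of which, as here, a carbon-carbon bond forms, a carbon-carbon bond breaks, a carbon-carbon single bond becomes a double bond and a carbon-nitrogen double bond becomes a single bond. Membership goes by the changing bonds and by which of them share an atom, not by what else the molecule bears; the largest member has 10 non-hydrogen atoms.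

Start at the reacting atoms. C1 is a carbon with a double bond to a nitrogen that bears one hydrogen and a single bond to an amino group. Its third bond runs to C9, a carbon that also holds two methyl groups and C2. C2 bears no hydrogen: as drawn it has its bond to C9, a double bond to N6 and a formal negative charge. N6 bears two hydrogens and a formal positive charge.

In this step C1 shifts from C9 to C2: the C1-C9 bond breaks and the C2-C1 bond forms. At the saddle point C1, C2 and C9 form a three-membered ring, and N6 lies outside it. The C2-N6 bond drops to a single bond, and the C2-C9 bond rises to a double bond. What is new in the product is an amino group at N6 on C2, which now also bears C1, and no formal charges remain.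

Counted from the minimum at the reactant end of the path: electronic energies, gas phase, geometries from B3LYP-D3(BJ)/def2-SVP throughout. Between B3LYP/def2-SVP and B3LYP-D3(BJ)/def2-SVP this step's barrier moves by +0.4 kcal/mol: from 30.4 kcal/mol to 30.8 kcal/mol. Over 137 steps of the class, computed alike, that change has a median of +0.2 kcal/mol; its middle eight tenths run from -0.4 kcal/mol to +0.6 kcal/mol: this step lies inside that span. In the median the class hardly moves, by +0.2 kcal/mol: what matters is the allowance; take the barrier at B3LYP/def2-SVP of a next step computed alike and add the median of its class; the barrier at B3LYP-D3(BJ)/def2-SVP should lie within 0.6 kcal/mol of that: it held in eight of ten or more of these steps. Taken as it is, this step's barrier at B3LYP/def2-SVP misses the one at B3LYP-D3(BJ)/def2-SVP by 0.4 kcal/mol; adding the median gives 30.6 kcal/mol and leaves 0.2 kcal/mol: within the allowance. The 137 steps counted include this step.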